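`COC(=O)c1ccc([C@H:9]2[CH:8]=[CH:7][CH2:4][O:3][S@@:5]2=O)cc1`

I read the groups first. C9 carries an aryl ring, and that ring holds a methyl ester group para to C9. C9 is also bonded to S5. S5 carries O3 and a second, doubly bonded oxygen. C4 is a methylene end bonded to O3. C7 and C8 stand between C4 and C9, joined by a double bond. The ring has six atoms. Here is the step as drawn: `COC(=O)c1ccc([C@H:9]2[CH:8]=[CH:7][CH2:4][O:3][S@@:5]2=O)cc1>>COC(=O)c1ccc(/[CH:9]=[CH:8]\[CH:7]=[CH2:4])cc1.O=[S:5]=[O:3]`.

As drawn, from left to right, this step is a retro-hetero-Diels-Alder loss of sulfur dioxide from a sultine to a diene.

What has to change? Two bonds must break: C9-S5 and C4-O3. C9-C8 rises to a double bond. C7-C4 rises to a double bond. C8-C7 drops to a single bond. O3-S5 rises to a double bond in the sulfur dioxide. I commit to that list.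

What would a forecaster say from these structures alone? The forecaster reasoned that the carbon-sulfur bond was weak and long. It reasoned that sulfur dioxide was a very stable fragment to lose. The forecaster thought that the aryl group would spread the character building up at C9 as C9-S5 stretched. C9-S5 should therefore be further along than C4-O3 at the transition state. The forecaster expected a long C9-S5 there and a C4-O3 moderately stretched from its single-bond value. The forecaster concluded that the weak bond and the stabilization at C9 would help lower the barrier.

I start the measuring at the reactant. The optimised structure has a C9-S5 distance of 1.89 Å at the reactant end of the path and a C4-O3 distance of 1.43 Å.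

Now the transition state. It is endo, with the reacting atoms in a ring of six. The calculation gives lengths of 2.40 Å for C9-S5 and 1.91 Å for C4-O3 at the transition state. The forecast of 2.55 Å for C9-S5 came out 0.15 Å too long, which counts as a hit. The forecast of 2.00 Å for C4-O3 came out 0.09 Å too long, which counts as a hit.

One convention: by bond order is meant the Wiberg bond order in the IAO basis, by charge the IAO charge, at B3LYP-D3(BJ)/def2-SVP.

How far has each bond come? The bond order of C9-S5 at the transition state, 0.33, is smaller than that of C4-O3, 0.44. C9-S5 has covered 60% of the way to its product bond order at the transition state, and C4-O3 has covered 54% of the way to its product bond order. The blind forecast that C9-S5 would be further along than C4-O3 at the transition state stays open: the calculation does not settle it.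

Where does the transition state lie on the path? The transition state is central, and the path runs in one stage.

Now I need the energy. What follows is electronic energy at ωB97M-V/def2-TZVP on geometries from B3LYP-D3(BJ)/def2-SVP in the gas phase wherever nothing else is named, with each barrier counted from the minimum at the reactant end of the path. The computed climb comes to a 28.5 kcal/mol barrier in electronic energy above the minimum at the reactant end of the path at ωB97M-V/def2-TZVP//B3LYP-D3(BJ)/def2-SVP in the gas phase. The blind forecast of 17.0 kcal/mol for the barrier in electronic energy above the minimum at the reactant end of the path at ωB97M-V/def2-TZVP//B3LYP-D3(BJ)/def2-SVP in the gas phase came out 11.5 kcal/mol too low.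

Where does the step end? The calculation closes it with an 8.0 kcal/mol reaction energy in electronic energy between the minima at the two ends of the path at ωB97M-V/def2-TZVP//B3LYP-D3(BJ)/def2-SVP in the gas phase.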